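`CC(C)/[CH:6]=[S+:8]/[O-:2].C[C:5](C)=[CH:4]C(F)F>>CC(C)[C@H:6]1[S:8][O:2][C@H:4](C(F)F)[C:5]1(C)C`

`CC(C)/[CH:6]=[S+:8]/[O-:2].C[C:5](C)=[CH:4]C=O>>CC(C)[C@@H:6]1[S:8][O:2][C@@H:4](C=O)[C:5]1(C)C`

The two reactions drawn here belong to one class: read from left to right, each is a 1,3-dipolar cycloaddition of a sulfine (a thiocarbonyl oxide) to an alkene.

The single change between the two: the group on C4 is difluoromethyl in the difluoromethyl member and formyl in the formyl member. The rest of the two sets of reactants is shared. The sulfine is the same molecule in both: C6 carries an isopropyl group and one hydrogen and is double-bonded to S8, and S8 carries O2, with a formal plus on S8 and a formal minus on O2. In the alkene partner, C5 has two methyl groups, and C4 has one hydrogen and the changed group. In both members two bonds form, C6-C5 and O2-C4. No bond breaks outright as drawn: C6-S8 drops to a single bond, and C5-C4 drops to a single bond. The changed group sits directly on C4, an atom that takes on a new bond. Each product is a neutral saturated ring of five atoms, running S8, O2, C4, C5, C6 and back to S8. C6 keeps the isopropyl group, C5 keeps both methyl groups, and C4 keeps the changed group; C4 and C6 are drawn as stereocentres.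

All barriers here are electronic energies in the gas phase; both members' barriers are counted from the separated molecules; at 1.0 kcal/mol or less a gap counts as too close to call; each structure is the one optimised at B3LYP-D3(BJ)/def2-SVP, whatever the level of its energy. At B3LYP-D3(BJ)/def2-SVP the calculation gives 8.4 kcal/mol for the difluoromethyl member and 10.7 kcal/mol for the formyl member: the difluoromethyl member has the lower barrier, by 2.3 kcal/mol. At ωB97M-V/def2-TZVP one finds a barrier of 21.3 kcal/mol for the difluoromethyl member and of 22.5 kcal/mol for the formyl member; the difluoromethyl member's is the lower by 1.2 kcal/mol. With the change of level the difluoromethyl member's barrier moves by +12.9 kcal/mol and the formyl member's by +11.8 kcal/mol; the formyl member's barrier less the difluoromethyl member's makes a gap of +2.3 kcal/mol before the change and of +1.2 kcal/mol after, a move of 1.1 kcal/mol. Across 436 counted pairs of 356 reactions in this class, a gap moves by 0.7 kcal/mol in the median where a barrier moves by 11.6 kcal/mol (sizes alone), and by 1.1 kcal/mol or less in eight pairs of ten; of the 297 pairs whose gap is called at B3LYP-D3(BJ)/def2-SVP, the order at ωB97M-V/def2-TZVP is the same in 249, the reverse in none and too close to call in 48; this pair is among those counted. For a further pair of this class, what the gap is at B3LYP-D3(BJ)/def2-SVP serves as the estimate at ωB97M-V/def2-TZVP, and eight of ten stay within 1.1 kcal/mol of that; a single barrier is another matter: its median move, 11.6 kcal/mol, is at least twice the gap's, 0.7 kcal/mol; these numbers are on the change of level alone, not on how true either level is. Worked on this pair: a move of 1.1 kcal/mol, within the allowance of 1.1 kcal/mol; the order of the two holds, with the difluoromethyl member the lower at B3LYP-D3(BJ)/def2-SVP as at ωB97M-V/def2-TZVP.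

How often such an estimate holds was counted on some computed cases of the class; for further cases it may hold less often.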